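What sits at the reacting atoms of `O=[C:6]([N:7]=[N+:1]=[N-:2])[c:5]1cccc(F)c1>>[N:2]#[N:1].O=[C:6]=[N:7][c:5]1cccc(F)c1`? The left side is one molecule, meta-fluorobenzoyl azide. Its carbonyl carbon C6 bears an oxygen, the benzene ring through C5, and the azide group through N7. The azide chain runs from N7 through N1 to N2, with a formal positive charge on N1 and a formal negative charge on N2. The fluorine stands on a ring carbon meta to C5.

As drawn, from left to right, this step is a Curtius rearrangement.

What stands on the right side? There are two separate molecules. One is dinitrogen, `[N:2]#[N:1]`, built from N1 and N2. The other is the aryl isocyanate `O=[C:6]=[N:7][c:5]1cccc(F)c1`, in which N7 links the ring carbon C5 to C6.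

Which bonds are new on the product side, and which are gone? C5-N7 forms, and the ring now carries nitrogen at C5. C5-C6 breaks. N7-N1 breaks as well, which parts the two end atoms of the azide chain from N7.

What happens to the bonds that remain between the same atoms? C6-N7 rises to a double bond, and C6 now carries two double bonds, one to oxygen and one to N7. N1-N2 is drawn double on the left and triple on the right, and the formal charges on these two atoms are gone.

A reaction energy is the difference between the separate, relaxed molecules of the two sides; all energies are electronic energies in the gas phase; only the level of the energy changes: the geometries are those of B3LYP-D3(BJ)/def2-SVP.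

This step's reaction energy reads -44.2 kcal/mol at B3LYP-D3(BJ)/def2-SVP and -53.3 kcal/mol at ωB97M-V/def2-TZVP, a shift of -9.1 kcal/mol.

For this class (224 counted steps), shifts run from -9.6 kcal/mol to -8.6 kcal/mol in eight cases of ten, with a median of -9.1 kcal/mol; among those counted, this step lies inside that span.

Given a further step of the class, the estimate of the reaction energy at ωB97M-V/def2-TZVP is the value at B3LYP-D3(BJ)/def2-SVP less 9.1 kcal/mol, with a margin of 0.5 kcal/mol, that span's farthest reach from its median; the margin is on the shift between the two levels alone, not on how accurate either level is.

On this step -44.2 kcal/mol less 9.1 kcal/mol gives -53.3 kcal/mol, which is the value computed at ωB97M-V/def2-TZVP to the tenth.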